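Notes to self on the isoxazole closure pair. Start from what is drawn. The first member is `C=N[c:7]1o[n:9][cH:1][cH:4]1`, going to `C=N[C:7]12O[N:9]1[CH:1]=[CH:4]2`; the second is `N[c:7]1o[n:9][cH:1][cH:4]1`, going to `N[C:7]12O[N:9]1[CH:1]=[CH:4]2`. In both, C7 is the ring carbon that carries the ring oxygen and an exocyclic nitrogen, and N9 is the ring nitrogen on the other side of that oxygen. One bond forms: C7-N9 closes, and C7, the oxygen and N9 then make up a three-membered ring in the product. The one thing that varies is the exocyclic group, methylideneamino or amino. It sits directly on C7, an atom that receives the new bond.

What would one guess from the structures alone? The forecaster reasoned that the free amino group should feed its lone pair into the ring through C7. It thought that this donation would stabilise the flat reactant and would be given up on the way to the saddle point. The forecaster argued that the imine nitrogen could not donate in that manner, and that the carbon-nitrogen double bond would pull density away from C7. The forecaster concluded that the methylideneamino member should have the lower barrier, with a clear separation between the two.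

Convention for the energies: unless something else is named, an energy here is an electronic energy at ωB97M-V/def2-TZVP on geometries from B3LYP-D3(BJ)/def2-SVP in the gas phase, and a barrier is counted from the minimum at the reactant end of the path. On which member comes out below, the blind forecast that the methylideneamino member would have the lower barrier does not hold: the barrier in electronic energy above the minimum at the reactant end of the path at ωB97M-V/def2-TZVP//B3LYP-D3(BJ)/def2-SVP in the gas phase for the amino member, 79.0 kcal/mol, is lower than that for the methylideneamino member, 88.6 kcal/mol. Set against each other directly, the barrier in electronic energy above the minimum at the reactant end of the path at ωB97M-V/def2-TZVP//B3LYP-D3(BJ)/def2-SVP in the gas phase of the methylideneamino member lies 9.6 kcal/mol above that of the amino member. For the size of the separation, the blind forecast of 3.0 kcal/mol for the gap by which the methylideneamino member would lie below the other, both barriers taken in electronic energy above the minimum at the reactant end of the path at ωB97M-V/def2-TZVP//B3LYP-D3(BJ)/def2-SVP in the gas phase, came out 12.6 kcal/mol too large.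

Now the two saddle points, each with a three-membered ring. The group stands on C7. The bond to ask about is C7-N9. In the optimised structures, C7-N9 at the transition state of the amino member, 1.79 Å, is shorter than that bond at the transition state of the methylideneamino member, 1.87 Å. As for the place along the path, the transition state of the methylideneamino member is early, while the transition state of the amino member is central. Before the charges, a word on definitions: the bond orders are of Wiberg's kind, in the IAO basis and the charges are IAO charges, at B3LYP-D3(BJ)/def2-SVP. On the two atoms that join, the two members are about the same in the charge on C7 and the charge on N9, all at the transition state.

Where does each step end? The calculation finds a reaction energy for the methylideneamino member of 70.2 kcal/mol in electronic energy between the minima at the two ends of the path at ωB97M-V/def2-TZVP//B3LYP-D3(BJ)/def2-SVP in the gas phase. The other member comes to a reaction energy for the amino member of 69.2 kcal/mol in electronic energy between the minima at the two ends of the path at ωB97M-V/def2-TZVP//B3LYP-D3(BJ)/def2-SVP in the gas phase.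

For a check at the level of the geometries, the methylideneamino member has a barrier of 93.1 kcal/mol in electronic energy above the minimum at the reactant end of the path at B3LYP-D3(BJ)/def2-SVP in the gas phase for the methylideneamino member. The amino member has a barrier of 82.6 kcal/mol in electronic energy above the minimum at the reactant end of the path at B3LYP-D3(BJ)/def2-SVP in the gas phase for the amino member.

Does the length of the new bond at the transition state go along with the barrier here?

In this pair the lower barrier in electronic energy above the minimum at the reactant end of the path at ωB97M-V/def2-TZVP//B3LYP-D3(BJ)/def2-SVP in the gas phase goes with the shorter C7-N9 distance at the transition state.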